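Put yourself in the seat of somebody who sees only the two drawings, `[CH2:8]=[N:6]CC(C)C[NH2:5]` on the left and `CC1C[NH:5][N:6]([CH3:8])C1` on the right. The forecaster thought at once of an amine adding across an imine inside one molecule. You can read off the structures what has to happen. N5 carries H5 at one end of the chain, and at the other end N6 is doubly bonded to the terminal methylene carbon C8. In the product N6-N5 is a new bond, the former H5 sits on C8, and the molecule has become a five-membered ring with two neighbouring nitrogens in it.

What did the forecaster make of that ring? It reasoned that closing five atoms should cost nothing worth counting. The forecaster judged that the methyl group on the chain would do nothing electronically. The trouble was expected elsewhere, in the hydrogen. The forecaster pictured N5, H5, C8 and N6 as a tight cycle of four. It reasoned that a hydrogen passing from nitrogen to carbon through such a cycle would be poorly aligned with the orbitals it needs. The forecaster argued that no group on N5 or on C8 would ease the transfer, and that the tether would help only by keeping the two ends near each other. From that the forecaster concluded on its value for the barrier.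

And where along the way should the saddle point lie? The forecaster reasoned that the bonds given up and the bonds gained would come out roughly even in energy, so the transition state should sit near the middle. It expected the bond from N5 to H5 to be substantially stretched there. The forecaster thought that the new link between the two nitrogens would still be long compared with its final value.

Now to the calculation, geometry before energy. The reacting atoms do form a ring of four atoms at the saddle point. How close have the two nitrogens come? The optimised structure has N6-N5 measuring 1.57 Å at the transition state, on the way to N6-N5 measuring 1.45 Å at the product end of the path. On that distance, the blind forecast of 1.80 Å for N6-N5 at the transition state was 0.23 Å too long. Turn next to the hydrogen. It starts with N5-H5 measuring 1.02 Å at the reactant end of the path, and the saddle point shows N5-H5 measuring 1.11 Å at the transition state. The forecast of 1.35 Å for N5-H5 was 0.24 Å too long. Its destination is still some way off, with C8-H5 measuring 1.84 Å.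

Lengths are one way of looking; bond orders are another. A word on terms: by bond order is meant the Wiberg bond order in the IAO basis, by charge the IAO charge, at B3LYP-D3(BJ)/def2-SVP. How far has each bond come? In the calculation N6-N5 has made 85% of its change in bond order at the transition state, while N5-H5 has made 26% of its change in bond order and C8-H5 has made 24% of its change in bond order. As for the sequence, along the path N6-N5 changes before C8-H5, and along the path N5-H5 and C8-H5 change together. Which motion carries the molecule over the top? The saddle point has a single imaginary frequency of 839i cm-1, and of the stretching of the three forming and breaking bonds in the imaginary mode, C8-H5 makes up 76%. Look also at the carbon that waits for the hydrogen: it goes from -0.10 e on C8 at the reactant end of the path to -0.60 e on C8 at the transition state. Averaging over the bonds, the three forming and breaking bonds have made 45% of their change in bond order on average. Regarding the position of the saddle point, the blind forecast that the transition state would be central holds: the saddle point is central.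

That leaves the energies, and you need the convention for them: what follows is electronic energy at ωB97M-V/def2-TZVP on geometries from B3LYP-D3(BJ)/def2-SVP in the gas phase wherever nothing else is named, with each barrier counted from the minimum at the reactant end of the path. How do the two ends of the path compare? The computed answer is a reaction energy in electronic energy between the minima at the two ends of the path at ωB97M-V/def2-TZVP//B3LYP-D3(BJ)/def2-SVP in the gas phase that comes to 8.7 kcal/mol. At this level the step is more uphill than the roughly even balance that the forecaster expected between the two ends. And how high is the pass between them? Three functionals were asked, and the barrier in electronic energy above the minimum at the reactant end of the path in the gas phase, always with the saddle point and the minima on both sides as optimised at B3LYP-D3(BJ)/def2-SVP, comes to 80.9 kcal/mol at B3LYP-D3(BJ)/def2-SVP, 81.0 kcal/mol at M06-2X/def2-TZVP and 79.0 kcal/mol at ωB97M-V/def2-TZVP. For the height of the pass, the blind forecast of 40.0 kcal/mol for the barrier in electronic energy above the minimum at the reactant end of the path at ωB97M-V/def2-TZVP//B3LYP-D3(BJ)/def2-SVP in the gas phase was 39.0 kcal/mol too low.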